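Start with what sits on the reacting atoms. In `C[C:1](C)=[N+:9]=[N-:5]`, C1 carries two methyl groups and is joined to N9, with N5 at the end of the chain. In `[CH:7]#[C:8]C(OC)OC`, C7 carries a hydrogen, and C8 carries a carbon with two methoxy groups on it. As drawn, the step runs `C[C:1](C)=[N+:9]=[N-:5].COC(OC)[C:8]#[CH:7]>>COC(OC)[C:8]1=[CH:7][C:1](C)(C)[N:9]=[N:5]1`. As drawn, from left to right, this step is a 1,3-dipolar cycloaddition of a diazo compound to an alkyne. Two bonds form, C1-C7 and N5-C8. C1-N9 drops to a single bond, and C7-C8 goes from triple to double. The new ring holds five atoms: C1, C7, C8, N5 and N9.

The forecaster reasoned that the group on C8 would pull weakly on the alkyne and lower the barrier somewhat. The forecaster thought the two methyl groups on C1 would favour an electron-poor partner, but they would also add a cost as C1 became tetrahedral. The forecaster judged that this cost and the weak pull would roughly cancel. The forecaster expected a strongly exothermic step. It reasoned that the alkyne would be a high-energy partner and that the new ring would carry only a modest penalty.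

Now for the numbers: here the level is ωB97M-V/def2-TZVP//B3LYP-D3(BJ)/def2-SVP in the gas phase, energies are told in electronic energy and a barrier is measured from the separated molecules, save where something else is named. The calculation gives a barrier of 10.2 kcal/mol in electronic energy above the separated molecules at ωB97M-V/def2-TZVP//B3LYP-D3(BJ)/def2-SVP in the gas phase. The blind forecast of 14.0 kcal/mol for the barrier in electronic energy above the separated molecules at ωB97M-V/def2-TZVP//B3LYP-D3(BJ)/def2-SVP in the gas phase proved 3.8 kcal/mol too high.

The count can also start somewhere else. From there the same saddle point carries a barrier of 15.6 kcal/mol in electronic energy above the complex of the two partners at ωB97M-V/def2-TZVP//B3LYP-D3(BJ)/def2-SVP in the gas phase. The level used for the geometries has both counts as well. Counted from the complex of the two partners the barrier in electronic energy at B3LYP-D3(BJ)/def2-SVP in the gas phase is 7.7 kcal/mol higher than counted from the separated molecules. The depth of the complex is no sharp number here: in a double-zeta basis close partners borrow each other's basis functions, and that lowers both the complex and the transition state by a few kcal/mol against the separated molecules.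

Now keep the geometries and change the method. With the saddle point and the minima on both sides kept as optimised at B3LYP-D3(BJ)/def2-SVP, the barrier in electronic energy above the separated molecules in the gas phase comes to 7.5 kcal/mol at B3LYP-D3(BJ)/def2-SVP, 9.8 kcal/mol at M06-2X/6-311+G(d,p), 11.9 kcal/mol at M06-2X/def2-TZVP, 8.5 kcal/mol at PBE0-D3(BJ)/def2-TZVP and 10.2 kcal/mol at ωB97M-V/def2-TZVP. Each of these can be set against the geometry's own level. For the first pair, going from B3LYP-D3(BJ)/def2-SVP to M06-2X/6-311+G(d,p)//B3LYP-D3(BJ)/def2-SVP, in electronic energy in the gas phase, raises the barrier, counted from the separated molecules, by 2.3 kcal/mol. Next, going from B3LYP-D3(BJ)/def2-SVP to M06-2X/def2-TZVP//B3LYP-D3(BJ)/def2-SVP, in electronic energy in the gas phase, raises the barrier, counted from the separated molecules, by 4.4 kcal/mol. In the third case, going from B3LYP-D3(BJ)/def2-SVP to PBE0-D3(BJ)/def2-TZVP//B3LYP-D3(BJ)/def2-SVP, in electronic energy in the gas phase, moves the barrier, counted from the separated molecules, by 1.0 kcal/mol: the two values count as about the same.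

Solvent comes last, with two continuum models for each of two media. The barrier, counted from the separated molecules, moves by 0.4 kcal/mol on the way from the gas phase into a conductor-like polarizable continuum model of toluene, at B3LYP-D3(BJ)/def2-SVP, in electronic energy: the two values count as about the same. Likewise, the barrier, counted from the separated molecules, moves by 0.2 kcal/mol on the way from the gas phase into the SMD (solvation model based on density) continuum model of toluene, at B3LYP-D3(BJ)/def2-SVP, in electronic energy: the two values count as about the same. The second medium comes next: the barrier, counted from the separated molecules, moves by 0.7 kcal/mol on the way from the gas phase into a conductor-like polarizable continuum model of acetonitrile, at B3LYP-D3(BJ)/def2-SVP, in electronic energy: the two values count as about the same. Its other model agrees in form: the barrier, counted from the separated molecules, moves by 0.2 kcal/mol on the way from the gas phase into the SMD (solvation model based on density) continuum model of acetonitrile, at B3LYP-D3(BJ)/def2-SVP, in electronic energy: the two values count as about the same.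

That leaves the product ring. The step has a reaction energy that comes to -61.6 kcal/mol in electronic energy between the separate, relaxed molecules of the two sides at ωB97M-V/def2-TZVP//B3LYP-D3(BJ)/def2-SVP in the gas phase. The blind forecast of -48.0 kcal/mol for the reaction energy in electronic energy between the separate, relaxed molecules of the two sides at ωB97M-V/def2-TZVP//B3LYP-D3(BJ)/def2-SVP in the gas phase proved 13.6 kcal/mol too high. The path has a reaction energy that comes to -55.3 kcal/mol in electronic energy between the minima at the two ends of the path at ωB97M-V/def2-TZVP//B3LYP-D3(BJ)/def2-SVP in the gas phase. The geometry's own level has a reaction energy that comes to -49.2 kcal/mol in electronic energy between the minima at the two ends of the path at B3LYP-D3(BJ)/def2-SVP in the gas phase.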